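A: The forecaster's first thought went to the ring in `CO[C:1]1=[C:9](C(C)(C)C)[CH2:4][O:6][C:3](=O)[CH2:5]1>>CO[C:1]([C:9](C(C)(C)C)=[CH2:4])=[CH2:5].O=[C:3]=[O:6]`. The forecaster reasoned that this ring would open at both of its breaking bonds at once.

B: Before the reasoning, what can be read off the drawing?

A: The reactant has a six-membered ring. Going round it, C1 carries the methoxy group and is double-bonded to C9, which carries the tert-butyl group. C9 is joined to the methylene carbon C4, C4 to the ring oxygen O6, O6 to the carbonyl carbon C3, and C3 to the methylene carbon C5, which closes the ring at C1. C5-C3 and C4-O6 break, and C3 leaves with its two oxygens as carbon dioxide. C1-C9 drops to a single bond, while C5-C1, C9-C4 and C3-O6 rise to double bonds.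

B: Give the step its name.

A: As drawn, from left to right, this step is a retro-hetero-Diels-Alder loss of carbon dioxide from a 3,6-dihydro-2-pyranone to a diene.

B: Which bond did the forecaster look at most closely?

A: The forecaster reasoned that loss of C4-O6 would spread allyl-cation character over C4 and C1 and would put carboxylate character on the two oxygens.

B: What part would the methoxy group play?

A: It should donate into exactly that position. The forecaster therefore expected C4-O6 to run ahead of C5-C3. At the saddle point C4-O6 should be long, and C5-C3 should have only begun to stretch.

B: And the height of the barrier?

A: The forecaster judged the extrusion of carbon dioxide from a six-membered ring to be a demanding process.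

B: What look did that give the transition state?

A: The forecaster concluded that one bond largely broken beside one barely stretched would make a central position.

B: Now the calculation. What happens to C5-C3 along the path?

A: The reactant has C5-C3 at 1.52 Å at the reactant end of the path, and the optimised saddle point has C5-C3 at 1.67 Å at the transition state. The forecast of 1.85 Å for C5-C3 came out 0.18 Å too long.

B: And the carbon-oxygen bond?

A: The computed path starts from C4-O6 at 1.44 Å at the reactant end of the path and arrives at C4-O6 at 2.21 Å at the transition state. The forecast of 2.30 Å for C4-O6 came out 0.09 Å too long, which counts as a hit. For the electronic side of the saddle point, one definition comes first: by bond order is meant the Wiberg bond order in the IAO basis, by charge the IAO charge, at B3LYP-D3(BJ)/def2-SVP.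

B: What do the bonds around the ring look like there?

A: The saddle point carries a bond order of 1.52 for C9-C4 at the transition state, a bond order of 1.15 for C5-C1 and a bond order of 1.30 for C1-C9.

B: How far have the two breaking bonds come?

A: C5-C3 has covered 23% of the way to its product bond order, and C4-O6 has covered 71% of the way to its product bond order. The two breaking bonds have made 47% of their change in bond order on average. The blind forecast that the transition state would be central holds: the saddle point is central.

B: That leaves the energies. On what footing do they stand?

A: What follows is electronic energy at ωB97M-V/def2-TZVP on geometries from B3LYP-D3(BJ)/def2-SVP in the gas phase wherever nothing else is named, with each barrier counted from the reactant at its lowest located minimum. Between the two ends of the step, the calculation has a reaction energy of -2.1 kcal/mol in electronic energy between the separate, relaxed molecules of the two sides at ωB97M-V/def2-TZVP//B3LYP-D3(BJ)/def2-SVP in the gas phase.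

B: How high is the saddle point over the reactant?

A: With the saddle point and the minima on both sides kept as optimised at B3LYP-D3(BJ)/def2-SVP, the barrier in electronic energy above the reactant at its lowest located minimum in the gas phase comes to 28.2 kcal/mol at B3LYP-D3(BJ)/def2-SVP, 36.5 kcal/mol at M06-2X/6-31G(d), 30.2 kcal/mol at PBE0-D3(BJ)/def2-TZVP, 34.9 kcal/mol at ωB97X-D/def2-SVP and 32.4 kcal/mol at ωB97M-V/def2-TZVP. The blind forecast of 36.0 kcal/mol for the barrier in electronic energy above the reactant at its lowest located minimum at ωB97M-V/def2-TZVP//B3LYP-D3(BJ)/def2-SVP in the gas phase came out 3.6 kcal/mol too high.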